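Notes to self on one step, labels as drawn: `COC(OC)[C@@H:4]([CH:8]=[CH2:7])[S:5][C:9]#[N:1]>>COC(OC)/[CH:4]=[CH:8]\[CH2:7][N:1]=[C:9]=[S:5]`.

The forecaster thought at once that the isothiocyanate end would be the more stable one, and that the step would be only moderately exothermic.

Reading the structures myself: C4 carries S5, the vinyl carbon C8 and the acetal carbon with its two methoxy groups. S5 is bonded to C9, C9 is triple-bonded to N1, and C8 is double-bonded to C7. On the product side N1 sits on C7, C9 stands between N1 and S5 with a double bond to each, and the acetal carbon still sits on C4. N1-C7 forms and S5-C4 breaks, while C4-C8 rises to a double bond and C8-C7 drops to a single bond. The two methoxy groups stay where they are.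

The step drawn here, read from left to right, is a [3,3]-sigmatropic rearrangement of an allylic cyanate or thiocyanate to an isocyanate or isothiocyanate.

The forecaster pictured a cyclic transition state of six atoms, S5, C9, N1, C7, C8 and C4. It expected C4 to pick up partial positive charge as S5 leaves. It reasoned that the size of the acetal group would push the barrier above that of the plain allyl case. The forecaster argued that the long, soft S5-C4 bond would stretch past a normal single bond at the transition state. The forecaster expected N1-C7 to be the shorter of the two, given the smaller nitrogen. The forecaster reasoned that bond formation and bond rupture would advance together, so the transition state should sit near the middle of the path.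

Now the optimised structures, starting with the sulfur side. The reactant has S5-C4 measuring 1.88 Å at the reactant end of the path. Next comes S5-C4 measuring 2.60 Å at the transition state. The forecast of 2.55 Å for S5-C4 is 0.05 Å shorter than the calculated value and counts as a hit.

On the nitrogen side, the product carries N1-C7 measuring 1.44 Å at the product end of the path. The saddle point has N1-C7 measuring 2.16 Å at the transition state. The forecast of 2.25 Å for N1-C7 is 0.09 Å longer than the calculated value and counts as a hit.

One convention comes in here: the bond orders are of Wiberg's kind, in the IAO basis and the charges are IAO charges, at B3LYP-D3(BJ)/def2-SVP. The two bonds in play show N1-C7 with a bond order of 0.30 at the transition state and S5-C4 with a bond order of 0.31. Around the thiocyanate end the calculation has C9-S5 with a bond order of 1.51 and N1-C9 with a bond order of 2.41. Along the allyl carbons there is C4-C8 with a bond order of 1.50 and C8-C7 with a bond order of 1.44. On the scale of each bond's own change, N1-C7 stands at 30% of its change in bond order, and S5-C4 stands at 66% of its change in bond order. Rupture thus runs ahead of formation, against the forecaster's guess that the two would advance together. On average the two forming and breaking bonds stand at 48% of their change in bond order. The blind forecast that the transition state would be central holds: this is a central transition state. For the sequence, along the path S5-C4 changes before N1-C7, and the path runs in one stage.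

That leaves the height of the climb. Barriers are counted from the minimum at the reactant end of the path; unless something else is named they are given in enthalpy, in the gas phase, at B3LYP-D3(BJ)/def2-TZVP//B3LYP-D3(BJ)/def2-SVP. A look at the medium comes first: going from the gas phase to the SMD (solvation model based on density) continuum model of acetonitrile at B3LYP-D3(BJ)/def2-SVP, in electronic energy, moves the barrier, counted from the reactant at its lowest located minimum, by 0.5 kcal/mol, which counts as about the same. Likewise, going from the gas phase to the SMD (solvation model based on density) continuum model of toluene at B3LYP-D3(BJ)/def2-SVP, in electronic energy, moves the barrier, counted from the reactant at its lowest located minimum, by 0.8 kcal/mol, which counts as about the same. For the climb itself, the barrier in enthalpy above the minimum at the reactant end of the path in the gas phase, always with the saddle point and the minima on both sides as optimised at B3LYP-D3(BJ)/def2-SVP, comes to 17.2 kcal/mol at B3LYP-D3(BJ)/def2-SVP, 23.9 kcal/mol at M06-2X/6-31G(d), 24.7 kcal/mol at ωB97X-D/def2-SVP, 25.3 kcal/mol at ωB97X-D/def2-TZVP and 17.5 kcal/mol at B3LYP-D3(BJ)/def2-TZVP. The blind forecast of 26.0 kcal/mol for the barrier in enthalpy above the minimum at the reactant end of the path at B3LYP-D3(BJ)/def2-TZVP//B3LYP-D3(BJ)/def2-SVP in the gas phase lies 8.5 kcal/mol over the calculated value.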